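In `C[C:9](CC1CCC1)=[O+:2][BH3-:1]>>C[C@H:9](CC1CCC1)[O:2][BH2:1]`, H1-C9 has to be made and B1-H1 has to be broken. As drawn, from left to right, this step is a hydride shift from boron to carbon in the Lewis adduct of a borane and a carbonyl compound. On the left stands one molecule, the adduct: B1 carries three hydrogens, H1 among them, and a formal negative charge, and it is bonded to O2, which carries a formal positive charge. O2 is double-bonded to C9, the carbonyl carbon of a ketone. Besides O2, C9 holds a methyl group and a methylene group, and that methylene leads to a cyclobutane ring of four carbons. On the right stands one molecule again, an alkoxyborane with no formal charges. C9-O2 drops to a single bond. B1 has two hydrogens left, and O2 links B1 and C9. C9 bears four different groups, hydrogen, oxygen, methyl and the methylene arm, and the drawing gives it a defined configuration. The comparison is of electronic energies in the gas phase; both levels are run on one set of geometries, from B3LYP-D3(BJ)/def2-SVP; reaction energies are differences between the reactant and the product, each at its lowest located minimum. From B3LYP-D3(BJ)/def2-SVP to B3LYP-D3(BJ)/def2-TZVP this step's reaction energy goes from -32.8 kcal/mol to -31.7 kcal/mol; the shift is +1.1 kcal/mol. For this class (253 counted steps), the shift has a median of +1.1 kcal/mol, eight of ten from +0.3 kcal/mol to +1.5 kcal/mol; this step, one of those counted, lies inside that span. On a further step of the class, add 1.1 kcal/mol to its reaction energy at B3LYP-D3(BJ)/def2-SVP to estimate the one at B3LYP-D3(BJ)/def2-TZVP, give or take 0.8 kcal/mol, that span's farthest reach from its median; what the margin covers is the shift's spread among the counted steps, not the error of either level. Worked on this step, -32.8 kcal/mol plus 1.1 kcal/mol makes -31.7 kcal/mol: the value at B3LYP-D3(BJ)/def2-TZVP, to the tenth.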